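The drawn molecule is `FC(F)(c1cccc2c1nc(cc2[C@@H:4]([C@H:3]1[CH2:6][CH2:8][CH2:7][NH:2][CH2:1]1)O)C(F)(F)F)F`. At one end lies a quinoline with a trifluoromethyl group on each of its rings. From the quinoline the chain passes to the carbinol carbon C4, which carries a hydroxyl group, and on to C3 of a piperidine ring. The moving part is that ring, C3-C1-N2-C7-C8-C6, with H2 on N2. The step is a piperidine ring leaving its chair. The chair is the one in which C4 on C3 is axial and H2 on N2 is axial. The path starts from this chair, which need not be the lower one. Energies and structures stem from a neural network potential named OrbMol v2.

The forecaster began from an ordinary saturated amine chair and took its usual climb to the crest and its usual twist-boat energy as reference values. This chair looked strained, however, with the carbinol carbon C4 and its large quinoline axial on C3 and syn-axial to H2 on N2 and to an axial hydrogen on C8, and twisting seemed likely to relieve this by moving C4 outward, which pulled both barrier and endpoint below the parent values. The small H2 was judged to add little strain, and a weak contact with the hydroxyl oxygen on C4 seemed possible, which would stabilise the start a little and offset part of that relief. In the twist-boat the forecaster saw N2 and C3 changing their relative geometry, with the nitrogen lone pair perhaps better placed to accept the hydroxyl hydrogen in the gas phase, provided the side chain adapted along the path. The distant trifluoromethyl groups were thought to act only through bulk and a less basic environment, and the peri hydrogen of the quinoline was taken to stiffen rotation around C4. The forecast therefore settled on a barrier a little below the normal one and a twist-boat somewhat above the start.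

The ring begins as a chair and ends as a twist-boat. The potential mimics ωB97M-V in def2-TZVPD. The ring's puckering amplitude is 0.51 Å in the chair, 0.58 Å at the saddle and 0.80 Å in the twist-boat. In the chair the angle sum at N2 is about 335°, at the transition state 340°, in the twist-boat about 335°. Barriers count from the first minimum, in gas-phase electronic energy. The path crosses a saddle point 10.7 kcal/mol above the start. The barrier rests on a single starting conformer. The guess for the barrier, 9.5 kcal/mol, was 1.2 kcal/mol too low. Counted from the start, the final form is 3.4 kcal/mol higher, which leaves 7.3 kcal/mol for the reverse step. The forecast of 4.0 kcal/mol for the end minus the start lay 0.6 kcal/mol too high. The step ends before the other chair, which was left out.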